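`CCO[C:6]1=[CH:5][C:1](=O)[C@@H:4]1F>>CCO/[C:6]([CH:5]=[C:1]=O)=[CH:4]/F`

`O=[C:1]1[CH:5]=[C:6](c2ccncc2)[C@@H:4]1F>>O=[C:1]=[CH:5]/[C:6](c1ccncc1)=[CH:4]\F`

Taken from left to right as drawn, the one reaction is an electrocyclic ring opening of a cyclobutenone to a vinylketene and so is the other.

The one change between the two reactions is the group on C6: the ethoxy member carries an ethoxy group there, bound through its oxygen, and the 4-pyridyl member a 4-pyridyl group, a six-membered ring with one nitrogen, bound through the ring carbon opposite that nitrogen. On the left-hand side of each reaction stands a four-membered ring of C1, C5, C6 and C4, in which C1 is the carbonyl carbon, C5 bears a hydrogen and is double-bonded to C6, and C4 bears a hydrogen and the fluorine. On the right-hand side of each stands an open chain, with the carbonyl oxygen at the C1 end and the fluorine at the C4 end. In both members C1-C4 breaks, and the ring is gone. C1-C5 rises to a double bond, and C6-C4 rises to a double bond. C5-C6 drops to a single bond. On both sides the changed group sits on C6, itself an atom whose bonds change, and C6 is bonded to C4, one end of the broken bond.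

Both reaction energies are defined alike: the difference between the reactant and the product, each at its lowest located minimum, with the left-hand side subtracted; neither the kind of energy nor the medium changes: each number is an electronic reaction energy in the gas phase; a difference of 1.0 kcal/mol or less is too close to call; above that, the lower reaction energy is the more negative or less positive one; the structures of reactants and products were optimised once, at B3LYP-D3(BJ)/def2-SVP, and both levels use them.

Taken at B3LYP-D3(BJ)/def2-SVP, the reaction energy is 1.8 kcal/mol in the ethoxy member's case and -3.7 kcal/mol in the 4-pyridyl member's; the difference comes to 5.5 kcal/mol, and the lower value belongs to the 4-pyridyl member.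

The ethoxy member has a reaction energy of 5.7 kcal/mol at ωB97M-V/def2-TZVP, the 4-pyridyl member one of -1.3 kcal/mol; the two differ by 7.0 kcal/mol, with the 4-pyridyl member the lower.

Subtracting the ethoxy member's reaction energy from the 4-pyridyl member's gives the energy of a formal exchange: the 4-pyridyl member's reaction forwards, the ethoxy member's backwards.

From B3LYP-D3(BJ)/def2-SVP to ωB97M-V/def2-TZVP, +3.9 kcal/mol is the shift of the ethoxy member's reaction energy and +2.4 kcal/mol that of the 4-pyridyl member's; the difference between the two changes by 1.5 kcal/mol, from -5.5 kcal/mol to -7.0 kcal/mol.

Within the class (350 counted pairs from 307 reactions), by size, reaction energies shift by 2.2 kcal/mol in the median and differences change by 0.8 kcal/mol; eight in ten differences change by no more than 1.4 kcal/mol; of 259 pairs with a lower member at B3LYP-D3(BJ)/def2-SVP, that member is still the lower at ωB97M-V/def2-TZVP in 214, the other one in none, and the call is too close in 45; this pair is part of that count.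

Looking ahead to the next pair of this class, take the difference at ωB97M-V/def2-TZVP to be its value at B3LYP-D3(BJ)/def2-SVP: within 1.4 kcal/mol of that value eight times out of ten; of the 259 ranked pairs the ranking survives in 214; for a single reaction energy the median shift is 2.2 kcal/mol, two times the difference's 0.8 kcal/mol or more; whether either level is right in itself, these counts do not say.

For this pair the rule is off by 1.5 kcal/mol, a miss outside the 1.4 kcal/mol that covers eight pairs in ten; at B3LYP-D3(BJ)/def2-SVP as at ωB97M-V/def2-TZVP, the lower reaction energy belongs to the 4-pyridyl member.

How often such an estimate holds was counted on some computed cases of the class; for further cases it may hold less often.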